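In `N/[CH:3]=[N:4]/O[CH:8]=[O:6]>>N[C@@H:3]1[O:6][C@H:8]2O[N:4]21`, an amino group and a hydrogen sit on C3, which is doubly bonded to N4, and N4 bears an oxygen that links it to the formyl carbon C8; C8 carries a hydrogen and the carbonyl oxygen O6. A class here gathers steps in which the same bonds change; in this step a carbon-nitrogen bond forms, a carbon-oxygen bond forms, a carbon-nitrogen double bond becomes a single bond and a carbon-oxygen double bond becomes a single bond; its fellow members are steps that start from one molecule, from two public data sets, recomputed here. The sorting looks at the changing bonds and at which of them share an atom, at nothing beyond in the molecule; the members hold up to 8 non-hydrogen atoms. The reactant is an open chain of six non-hydrogen atoms with two double bonds, C3-N4 and C8-O6, joined through N4 and the linking oxygen. The amino group stands trans to that oxygen across C3-N4 as drawn. N4 and C8 lie two bonds apart, one on each side of the linking oxygen, and C8-N4 forms between them. The other new bond, C3-O6, joins the carbonyl oxygen to the carbon that bears the amino group. In the same step C8-O6 drops to a single bond and C3-N4 drops to a single bond. The product is bicyclic: a four-membered ring of C3, O6, C8 and N4 shares the new C8-N4 bond with a three-membered ring of C8, N4 and the linking oxygen. C3 now bears the amino group, a hydrogen, O6 and N4; C8 bears a hydrogen, O6, N4 and the linking oxygen; N4 has three single bonds and no hydrogen. Both C3 and C8 are drawn as stereocentres. Both barriers are electronic energies in the gas phase, counted from the minimum at the reactant end of the path, on geometries from B3LYP-D3(BJ)/def2-SVP. This step's barrier reads 55.8 kcal/mol at M06-2X/def2-TZVP and 54.8 kcal/mol at ωB97M-V/def2-TZVP, a move by -1.0 kcal/mol. The class's own record, 36 steps computed alike: a median move of -1.5 kcal/mol, eight of ten from -2.5 kcal/mol to -0.4 kcal/mol: this step lies inside that span. What carries over to a next step computed alike is the barrier at M06-2X/def2-TZVP plus the class's median, with an allowance of 1.1 kcal/mol, as an estimate of the barrier at ωB97M-V/def2-TZVP: eight of ten or more of the counted steps lay inside. This step's own barriers, 55.8 kcal/mol at M06-2X/def2-TZVP and 54.8 kcal/mol at ωB97M-V/def2-TZVP, differ by 1.0 kcal/mol; the sum with the median, 54.3 kcal/mol, is 0.5 kcal/mol off, within the allowance. The 36 steps counted include this step.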